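`CO[B:1](OC)[C@H:6]1[CH:3]=[CH:9][C:5](Cl)=[CH:2]1`

Your two bonds to watch are B1-C6 and B1-C3, in this reaction: `CO[B:1](OC)[C@H:6]1[CH:3]=[CH:9][C:5](Cl)=[CH:2]1>>CO[B:1](OC)[C@@H:3]1[CH:6]=[CH:2][C:5](Cl)=[CH:9]1`. As drawn, from left to right, this step is a [1,5]-sigmatropic shift of a boryl group around a cyclopentadiene ring. The two sides of this step are mirror images of one molecule, which a drawing without stereo marks does not show: the step is degenerate. Which of the two is made and which is broken? B1-C3 forms and B1-C6 breaks. What does the reactant look like? Its ring holds five carbons: C6, C3, C9, C5 and C2. C6 is the one saturated ring carbon: it carries one hydrogen and the boron atom B1, and B1 bears two methoxy groups besides. C3 and C9 share a double bond, as do C5 and C2. C5 carries the chlorine atom, and C3, C9 and C2 carry one hydrogen each. What is new in the product? The boron atom is now bonded to C3, a ring neighbour of C6, and C3 is the saturated ring carbon, with boron and one hydrogen on it. C6-C2 rises to a double bond and C9-C5 rises to a double bond, while C3-C9 drops to a single bond and C5-C2 drops to a single bond. On geometries from B3LYP-D3(BJ)/def2-SVP throughout: electronic energies in the gas phase, with barriers from the reactant at its lowest located minimum. At B3LYP-D3(BJ)/def2-SVP this step's barrier is 16.5 kcal/mol, at ωB97M-V/def2-TZVP 16.2 kcal/mol: a move by -0.3 kcal/mol. Computed alike, 92 steps of its class show a median move of -0.7 kcal/mol; the middle eight tenths reach from -2.2 kcal/mol to +0.2 kcal/mol: this step lies inside that span. The median move of the class, -0.7 kcal/mol, falls short of the allowance in size, so the allowance weighs more; for a next step computed alike expect the barrier at ωB97M-V/def2-TZVP within 1.5 kcal/mol of its barrier at B3LYP-D3(BJ)/def2-SVP plus the class's median: no fewer than eight of ten counted steps lay within the allowance. The bare distance between this step's two barriers is 0.3 kcal/mol; the sum with the median is 15.8 kcal/mol, 0.4 kcal/mol the distance left: within the allowance; for this one step adding the median widens the miss. This step is one of the 92 steps counted.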